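I look at what sits on the reacting atoms in `O=S(=O)(c1ccccc1)[N:5]=[N+:9]=[N-:2].C=[C:6]=[CH2:8]>>C=[C:6]1[N:5](S(=O)(=O)c2ccccc2)[N:9]=[N:2][CH2:8]1`. On the left, N5 carries the sulfonyl group with its phenyl ring, and it is one end of the nitrogen chain N5, N9, N2. N2 is the other end and bears no group at all. On the right stands a chain of three carbons. C6 is the central carbon, with a double bond to each neighbour. C8 is one methylene end. The other methylene end stays outside the new bonds and remains doubly bonded to C6 in the product.

Now the changes in the drawing. N5-C6 is a new bond. N2-C8 is a new bond. N5-N9 drops to a single bond, and so does C6-C8. The product holds a ring of five atoms: N5, C6, C8, N2, N9. The sulfonyl group stays on N5.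

As drawn, from left to right, this step is a 1,3-dipolar cycloaddition of an azide to an alkene.

At the saddle point the reacting atoms form a ring of five atoms. The saddle point and the minima on both sides were optimised at B3LYP-D3(BJ)/def2-SVP. Every other level here is a single point on those structures. How high is the barrier? What is the reaction energy? And how far does each number differ from level to level?

I start with the level of the structures. Unless something else is named, barriers are counted from the separated molecules and given in electronic energy, in the gas phase, at B3LYP-D3(BJ)/def2-SVP. The calculation gives a barrier of 13.9 kcal/mol above the separated molecules, in electronic energy at B3LYP-D3(BJ)/def2-SVP in the gas phase. For the whole step it has a reaction energy that comes to -40.3 kcal/mol between the separate, relaxed molecules of the two sides, in electronic energy at B3LYP-D3(BJ)/def2-SVP in the gas phase. That pair is my reference.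

Now I keep the basis set and swap the functional. The next level is PBE0-D3(BJ)/def2-SVP. Its single point yields a barrier of 14.1 kcal/mol above the separated molecules, in electronic energy at PBE0-D3(BJ)/def2-SVP//B3LYP-D3(BJ)/def2-SVP in the gas phase. Across the whole step I read a reaction energy that comes to -47.9 kcal/mol between the separate, relaxed molecules of the two sides, in electronic energy at PBE0-D3(BJ)/def2-SVP//B3LYP-D3(BJ)/def2-SVP in the gas phase. What is the shift? With B3LYP-D3(BJ)/def2-SVP as the reference, PBE0-D3(BJ)/def2-SVP//B3LYP-D3(BJ)/def2-SVP moves the barrier, counted from the separated molecules, by no more than 0.2 kcal/mol, in electronic energy in the gas phase: the two values count as about the same.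

I leave that basis set now. I take B3LYP/6-31G(d) and then M06-2X/6-31G(d), a pair that shares one basis set. The first of them yields a barrier of 20.0 kcal/mol above the separated molecules, in electronic energy at B3LYP/6-31G(d)//B3LYP-D3(BJ)/def2-SVP in the gas phase. For the step as a whole I note a reaction energy that comes to -33.5 kcal/mol between the separate, relaxed molecules of the two sides, in electronic energy at B3LYP/6-31G(d)//B3LYP-D3(BJ)/def2-SVP in the gas phase. I set that barrier against my reference: with B3LYP-D3(BJ)/def2-SVP as the reference, B3LYP/6-31G(d)//B3LYP-D3(BJ)/def2-SVP gives a barrier, counted from the separated molecules, that is 6.1 kcal/mol higher, in electronic energy in the gas phase.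

On to the second of the pair. Its single point has a barrier of 17.9 kcal/mol above the separated molecules, in electronic energy at M06-2X/6-31G(d)//B3LYP-D3(BJ)/def2-SVP in the gas phase. The step as a whole comes out as a reaction energy that comes to -45.5 kcal/mol between the separate, relaxed molecules of the two sides, in electronic energy at M06-2X/6-31G(d)//B3LYP-D3(BJ)/def2-SVP in the gas phase. Again I set the barrier against my reference: with B3LYP-D3(BJ)/def2-SVP as the reference, M06-2X/6-31G(d)//B3LYP-D3(BJ)/def2-SVP gives a barrier, counted from the separated molecules, that is 4.0 kcal/mol higher, in electronic energy in the gas phase.

One level remains, ωB97X-D/def2-TZVP, with another functional and another basis set. I write down a barrier of 22.3 kcal/mol above the separated molecules, in electronic energy at ωB97X-D/def2-TZVP//B3LYP-D3(BJ)/def2-SVP in the gas phase. For the whole step I write down a reaction energy that comes to -39.0 kcal/mol between the separate, relaxed molecules of the two sides, in electronic energy at ωB97X-D/def2-TZVP//B3LYP-D3(BJ)/def2-SVP in the gas phase. The last shift closes my list: with B3LYP-D3(BJ)/def2-SVP as the reference, ωB97X-D/def2-TZVP//B3LYP-D3(BJ)/def2-SVP gives a barrier, counted from the separated molecules, that is 8.4 kcal/mol higher, in electronic energy in the gas phase.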